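`N[c:1]1[cH:3][c:9](=O)[c:6]1=O`

What does one methyl group on C3 do to the opening of an aminocyclobutenedione ring?

The two reactants are `N[c:1]1[cH:3][c:9](=O)[c:6]1=O` and `C[c:3]1[c:1](N)[c:6](=O)[c:9]1=O`. Both are four-membered rings made of C1, C3, C9 and C6, with an amino group on C1 and carbonyl oxygens on C6 and C9. In the hydrogen member C3 bears a hydrogen atom, in the methyl member a methyl group, and nothing else is changed. The drawn reaction of the hydrogen member is `N[c:1]1[cH:3][c:9](=O)[c:6]1=O>>N[C:1]([CH:3]=[C:9]=O)=[C:6]=O`. C6-C9 breaks, and the open chain carries a ketene unit at each end. C3 is itself among the reacting atoms: it is bonded to C9, one end of the breaking bond, and to C1. The reacting atoms form a ring of four atoms at the transition state.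

What has to be known? How high is each barrier, how far has C6-C9 come at each saddle point, and where does each step end?

An energy needs its convention stated beforehand: the level is ωB97M-V/def2-TZVP//B3LYP-D3(BJ)/def2-SVP in the gas phase and the energies are given in electronic energy, unless something else is named; a barrier is counted from the minimum at the reactant end of the path. On the barrier, the computed answer is that going from the hydrogen member to the methyl member raises the barrier in electronic energy above the minimum at the reactant end of the path at ωB97M-V/def2-TZVP//B3LYP-D3(BJ)/def2-SVP in the gas phase by 2.9 kcal/mol, from 39.6 kcal/mol to 42.5 kcal/mol.

Next the transition states. How is the progress of a bond counted? Here bond orders are Wiberg bond orders in the IAO basis, at B3LYP-D3(BJ)/def2-SVP. The bond to ask about is C6-C9, one atom away from the varied group, and the optimised structures show that the two members are about the same in the C6-C9 distance and the share of its change in bond order that C6-C9 has made, all at the transition state. Where on the path does the saddle point lie? According to the calculation, the transition state is late in both members.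

Where does the step end? For the ring-opened products `NC(=C=O)C=C=O` and `CC(=C=O)C(N)=C=O`, the reaction energy in electronic energy between the minima at the two ends of the path at ωB97M-V/def2-TZVP//B3LYP-D3(BJ)/def2-SVP in the gas phase for the hydrogen member, 22.8 kcal/mol, is lower than that for the methyl member, 27.0 kcal/mol.

How do the barriers look at the geometry's own level? The hydrogen member has a 36.3 kcal/mol barrier in electronic energy above the minimum at the reactant end of the path at B3LYP-D3(BJ)/def2-SVP in the gas phase for the hydrogen member. The methyl member has a 39.2 kcal/mol barrier in electronic energy above the minimum at the reactant end of the path at B3LYP-D3(BJ)/def2-SVP in the gas phase for the methyl member.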